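`FC(F)(F)[C:1]1=[C:4](Cl)[C:3](=[O:9])[C:6](=[O:2])[O:8]1`

Which bonds change in this step, and what barrier does the calculation give for it? A trifluoromethyl group sits on C1 and a chlorine atom on C4, while the adjacent C3 and C6 carry the carbonyl oxygens O9 and O2. The reaction as drawn is `FC(F)(F)[C:1]1=[C:4](Cl)[C:3](=[O:9])[C:6](=[O:2])[O:8]1>>[O+:2]#[C-:6].FC(F)(F)[C:1](=[O:8])[C:4](Cl)=[C:3]=[O:9]`. As drawn, from left to right, this step is a loss of carbon monoxide from a furan-2,3-dione to an alpha-oxoketene.

The reactant is a ring of five atoms: C1, C4, C3, C6 and O8. O8 links C1 to C6, so C6 is the carbonyl carbon of a cyclic ester, and C3, bonded to C6, is a ketone carbon. C1 and C4 share the one carbon-carbon double bond of the ring. No bond to the trifluoromethyl group or to the chlorine atom stands among the changes. Two bonds break, O8-C6 and C6-C3, and both belong to C6, so this atom leaves the ring with O2 as its one partner. C6-O2, a double bond in the reactant, is the triple bond of carbon monoxide in the product, drawn with a formal positive charge on O2 and a formal negative charge on C6. The other product is open-chain. O8-C1 rises to a double bond, which makes C1 a ketone carbon bearing the trifluoromethyl group. C4-C1 drops to a single bond, and C3-C4 rises to a double bond. C4 now bears the chlorine atom, C1 and the double bond to C3, and C3 bears C4 and O9 alone, as the central carbon of the ketene unit.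

The geometries come from B3LYP-D3(BJ)/def2-SVP; the barriers, electronic energies in the gas phase, count from the reactant at its lowest located minimum. Between M06-2X/def2-TZVP and ωB97M-V/def2-TZVP this step's barrier moves by -0.6 kcal/mol: from 28.1 kcal/mol to 27.5 kcal/mol. Of its class 219 steps are computed alike: for them that move has a median of -1.0 kcal/mol, and eight of ten lie between -1.5 kcal/mol and -0.4 kcal/mol: this step lies inside that span. Add the class's median to a barrier at M06-2X/def2-TZVP: in eight of ten or more of these steps the sum lay within 0.6 kcal/mol of the barrier at ωB97M-V/def2-TZVP; on a next step of the class allow for as much. On this step itself 28.1 kcal/mol with the median added gives 27.1 kcal/mol, 0.4 kcal/mol from the 27.5 kcal/mol at ωB97M-V/def2-TZVP: within that allowance.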